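How high is the barrier between the two structures on our board? We write them down side by side: `Cc1onc(NS(=O)(=O)c2ccc(C(C)(C)C)cc2)c1[S@@:9]([CH2:7][CH:1]=[CH2:4])=[O:2]>>c1c(ccc(S(=O)(=O)Nc2c(c(on2)C)[S:9][O:2][CH2:4][CH:1]=[CH2:7])c1)C(C)(C)C`

The drawing shows a [2,3]-sigmatropic shift of an allyl sulfoxide.

We read the left side together. S9 carries O2, the methylene carbon C7 and a ring carbon. C7 is joined to C1, and C1 is joined by a double bond to the terminal carbon C4.

Now we look at the ring itself. It is five-membered and holds one oxygen and one nitrogen. The sulfur-bearing carbon has two ring neighbours: one carries a methyl group, and the other carries a nitrogen outside the ring. That nitrogen bears a sulfonyl group, which leads on to a benzene ring with a tert-butyl group in the para position.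

On the right side, O2 is bonded to both S9 and C4. We can name the changes from the drawing. One bond forms, C4-O2, and one breaks, C7-S9. Between the two drawings, C1-C7 rises to a double bond, C4-C1 drops to a single bond, and S9-O2 becomes a single bond.

The optimised structures give us two anchors, a C7-S9 distance of 1.83 Å at the reactant end of the path and a C4-O2 distance of 1.43 Å at the product end. What do these two bonds measure at the saddle point? The saddle point shows lengths of 2.04 Å for C4-O2 and 2.40 Å for C7-S9 at the saddle.

We need one note on the next numbers: bond orders are of Wiberg's kind, computed with GFN2-xTB. How much bond do C4-O2 and C7-S9 carry in that picture? In the transition state we read a bond order of 0.30 for C4-O2 in the transition structure and a bond order of 0.40 for C7-S9. And what about the three-carbon unit, C1-C7 and C4-C1? Here the calculation shows a bond order of 1.46 for C1-C7 and a bond order of 1.49 for C4-C1. What about the link between sulfur and oxygen? The same structure has a bond order of 1.58 for S9-O2.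

Now we come to the height we asked about. From here on, the measure is gas-phase electronic energy, from the starting minimum, unless said otherwise.

The energies and coordinates are those of OrbMol v2, a neural network potential.

How high is the saddle point, then? The computation shows a 27.7 kcal/mol barrier. And how do the two sides compare? The step comes out with a reaction energy of -1.0 kcal/mol, from the first minimum to the last. The path was followed from one starting conformer. The potential approximates ωB97M-V in def2-TZVPD. The energy of the saddle point was lowered by three tenths of a kcal/mol, to agree with DFT on like steps. The gas-phase reaction energy does not settle the direction: in solution an allylic sulfoxide is usually more stable than its sulfenate, though less so with an electron-poor ring on sulfur.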